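What can be trusted before any calculation? Only the drawing. In the diene `[CH2:3]=[CH:1][C:2](=[CH2:6])Br` the bromine sits on C2, right beside the methylene end C6. The other end, C3, hangs on C1, which carries one hydrogen. In the dienophile `[CH2:4]=[C:9]1CC(=O)OC1=O` the methylene end C4 is double-bonded to C9, a carbon of a five-membered ring that is bonded to a carbonyl carbon and to a ring methylene.

Which bonds can form? Two pairings exist. The para paths close C3-C9 and C6-C4, as in `Br[C:2]([CH:1]=[CH2:3])=[CH2:6].O=C1C[C:9](=[CH2:4])C(=O)O1>>O=C1C[C@:9]2(C(=O)O1)[CH2:3][CH:1]=[C:2](Br)[CH2:6][CH2:4]2`. The meta paths close C3-C4 and C6-C9, as in `Br[C:2]([CH:1]=[CH2:3])=[CH2:6].O=C1C[C:9](=[CH2:4])C(=O)O1>>O=C1C[C@:9]2(C(=O)O1)[CH2:6][C:2](Br)=[CH:1][CH2:3][CH2:4]2`. Each pairing comes in an endo and an exo form, and on all four paths the reacting atoms form a ring of six atoms. On every path C1-C2 gains double-bond character, while C3-C1, C2-C6 and C9-C4 each drop to a single bond.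

What would one expect from the structures alone? The forecaster reasoned that lone-pair donation from the bromine would enlarge the frontier coefficient at C6 and that the dienophile's largest coefficient would lie at C4. Matching these would pair C6 with C4, the para arrangement. The forecaster argued that the meta paths would push the ring carbon C9 against C6 beside the bromine. It judged that both para paths would lie below both meta paths. Within the para pair the forecaster expected that a small stabilizing overlap of the carbonyl group with the diene would put the endo path below the exo path. Within the meta pair the forecaster expected that the endo path would bring the ring close to the bromine and that the exo path would relieve this.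

Testing that needs a common scale. Unless something else is named, an energy here is an electronic energy at ωB97M-V/def2-TZVP on geometries from B3LYP-D3(BJ)/def2-SVP in the gas phase, and a barrier is counted from the separated molecules. On the four barriers: the blind forecast that the barriers would rise in the order the endo para path, the exo para path, the exo meta path and the endo meta path holds as far as the calculation tells them apart: in rising order of the barrier in electronic energy above the separated molecules at ωB97M-V/def2-TZVP//B3LYP-D3(BJ)/def2-SVP in the gas phase: the exo para path, 16.1 kcal/mol, and the endo para path, 16.5 kcal/mol, and the exo meta path, 16.6 kcal/mol, about the same; the endo meta path, 18.0 kcal/mol.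

Can the para pair be separated at all? The barrier in electronic energy above the separated molecules at ωB97M-V/def2-TZVP//B3LYP-D3(BJ)/def2-SVP in the gas phase of the exo para path and that of the endo para path lie 0.4 kcal/mol apart, which counts as about the same, and the exo para path and the endo para path lie too close to name a winner.

Energies say nothing about the bonds themselves, so do the two new bonds keep pace at the saddle point? Bond orders are Wiberg bond orders in the IAO basis, at B3LYP-D3(BJ)/def2-SVP. The optimised structure shows lengths of 2.55 Å for C3-C9 and 2.05 Å for C6-C4 at the transition state of the exo para path. Along these bonds, C3-C9 has made 23% of its change in bond order, and C6-C4 has made 47% of its change in bond order.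

Does the endo form differ here? The calculation has lengths of 2.58 Å for C3-C9 and 2.06 Å for C6-C4 at the transition state of the endo para path. C3-C9 has made 22% of its change in bond order, and C6-C4 has made 46% of its change in bond order. At the transition state of the endo para path, C3-C9 is less advanced than C6-C4.

The meta paths close the other pair of bonds. The exo form comes to lengths of 2.10 Å for C3-C4 and 2.47 Å for C6-C9 at the transition state of the exo meta path. At the transition state of the exo meta path, C6-C9 is less advanced than C3-C4. For the endo form, C6-C9 at the transition state of the endo meta path, 2.49 Å, is longer than C3-C4, 2.09 Å. C3-C4 has made 44% of its change in bond order at the transition state of the endo meta path, and C6-C9 has made 25% of its change in bond order.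

Where on the way to the products do these saddle points stand? In the calculation, the transition state is early in all four paths.

One question remains: what do the finished rings come to? In rising order of the reaction energy in electronic energy between the separate, relaxed molecules of the two sides at ωB97M-V/def2-TZVP//B3LYP-D3(BJ)/def2-SVP in the gas phase: the exo para path, -48.8 kcal/mol, and the endo meta path, -48.5 kcal/mol, and the exo meta path, -48.5 kcal/mol, about the same; the endo para path, -47.4 kcal/mol.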